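The ring of atoms in which the bonds change can be read from the reaction as drawn, `C1CC12[CH:3]=[CH:2][CH:9]=[CH:5]2.C[C:1](c1ccco1)=[S:8]>>C[C@@:1]1(c2ccco2)[C@@H:3]2C3(CC3)[C@@H:5]([CH:9]=[CH:2]2)[S:8]1`.

The step drawn here, read from left to right, is a hetero-Diels-Alder reaction of a diene with a thiocarbonyl compound.

Six atoms make up the ring of reacting atoms, C3, C2, C9 and C5 from one molecule and C1 and S8 from the other, and the transition state closing the ring is exo. The diene is `[CH:2]1=[CH:3]C2([CH:5]=[CH:9]1)CC2`, a cyclopentadiene whose saturated ring carbon is also a member of a cyclopropane ring. Its double bonds are C3-C2 and C9-C5, linked by the single bond C2-C9, with C3 and C5 as the two ends of the diene. The thiocarbonyl compound is `C[C:1](=[S:8])c1ccco1`, in which C1 is doubly bonded to the sulfur atom S8 and carries a methyl group and a furyl group. The product side holds one molecule, the bridged bicycle `C[C@:1]1(c2ccco2)[S:8][C@@H:5]2[CH:9]=[CH:2][C@H:3]1C21CC1`. In it, C3-C1 forms, and C5-S8 forms. C1-S8 drops to a single bond. C3-C2 drops to a single bond, C9-C5 drops to a single bond, and C2-C9 rises to a double bond. No pair of atoms loses its connection altogether. C3 and C5 each carry one hydrogen, and the spiro carbon of the cyclopropane bridges them in the product. The product is drawn with a defined configuration at C1, C3 and C5.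

The geometries, the harmonic frequencies and the energies all come from one level, B3LYP-D3(BJ)/def2-SVP in the gas phase; both reaction energies are taken between the separate, relaxed molecules of the two sides, the reactant side's energy being taken off the product side's; in this class two molecules become one. In electronic energy the reaction energy is -17.0 kcal/mol, with zero-point energy -13.8 kcal/mol: this step's correction comes to +3.2 kcal/mol. Every vibration keeps some energy even at absolute zero, its zero-point energy, and the correction is the change of that energy; where two molecules join, part of their translation and rotation turns into new vibrations, which add to the product side's zero-point energy. Leaving the class aside and counting all 30,156 computed steps in which two molecules become one, none larger than 28 non-hydrogen atoms, the median of the corrections is +4.5 kcal/mol and four in five fall between +3.4 kcal/mol and +5.6 kcal/mol; for a step whose class is not counted, that gives the rule by the count of molecules: electronic reaction energy plus 4.5 kcal/mol, margin 1.1 kcal/mol. That count is mostly of cycloadditions, though, and a whole class of any kind can lie outside its margin. Within the class, over 160 counted steps, the correction has its median at +3.9 kcal/mol; +3.1 kcal/mol to +4.7 kcal/mol holds four of five; this step lies inside that range. On a further step of the class the estimate of the reaction energy with zero-point energy is its electronic reaction energy plus 3.9 kcal/mol, with a margin of 0.8 kcal/mol (how far that range reaches from its median: at least four in five of the counted steps stay within that margin); neither margin says how accurate a reaction energy is at this level: each measures the spread of the correction. Worked on this step, the rule by the count of molecules gives -12.5 kcal/mol; the calculation has -13.8 kcal/mol; the two lie 1.3 kcal/mol apart, outside the count's margin of 1.1 kcal/mol. With the class known, -17.0 kcal/mol plus 3.9 kcal/mol comes to -13.1 kcal/mol, which leaves 0.7 kcal/mol to the computed -13.8 kcal/mol, inside the class's margin of 0.8 kcal/mol; of the two the class's rule lands nearer.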